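Groups on the reacting atoms first, read straight off the drawing: `CC[N-:4]/[N+:9](C)=[N:3]/C.C[C:8]#[CH:6]>>CC[N:4]1[N:9](C)[N:3](C)[C:8](C)=[CH:6]1`. As drawn, from left to right, this step is a 1,3-dipolar cycloaddition of an azimine to an alkyne. Note to self on the three-nitrogen chain: N4 is the end with the ethyl group and carries the formal negative charge, N9 is the middle nitrogen with a methyl group and the formal positive charge, and N3 is the other end, with a methyl group of its own and a double bond to N9. The alkyne is propyne, a terminal one: C8 is the internal carbon and carries the methyl group, while C6 is the end carbon and carries a hydrogen. Two bonds form: N3-C8, joining the methyl-bearing nitrogen end to the methyl-bearing alkyne carbon, and N4-C6, joining the ethyl-bearing end to the carbon with the hydrogen. N3-N9 drops to a single bond. C8-C6 is a triple bond in the alkyne and a double bond in the product. The product `CCN1C=C(C)N(C)N1C` is a five-membered ring with no formal charges as drawn. The barriers told here are electronic energies, all at B3LYP-D3(BJ)/def2-SVP; nothing was optimised in a solvent model: the gas-phase geometries are kept, and the energy in such a model is computed on them as they are; the zero of every barrier is the separated molecules. The barrier of this step is 23.5 kcal/mol in the gas phase, 23.4 kcal/mol in a conductor-like polarizable continuum model of toluene, and the shift is -0.1 kcal/mol. With 406 steps of this class counted, the median of the shifts is +2.0 kcal/mol, and +0.8 kcal/mol to +3.3 kcal/mol is the span of eight in ten; this step is one of the counted; it lies below that span. If a further step of this class is in question, add 2.0 kcal/mol to its barrier in the gas phase to estimate the one in the conductor-like model of toluene, the margin being 1.3 kcal/mol, the span's greatest distance from the median; the margin is on the shift alone, not on how true the continuum model is; with 1.3 kcal/mol of margin on 2.0 kcal/mol, eight cases of ten share the sign of the shift, while its size runs from +0.8 kcal/mol to +3.3 kcal/mol. Carried out on this step, the rule gives 23.5 kcal/mol plus 2.0 kcal/mol, that is 25.5 kcal/mol; the barrier computed in the conductor-like model of toluene is 23.4 kcal/mol; the gap, 2.1 kcal/mol, lies outside the margin; had nothing been added, only 0.1 kcal/mol would lie between the two: this step is served better without the rule.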